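`C[N+:8](C)([C@@H:7](C(=O)C(F)(F)F)[CH3:1])[O-:5]`

Which of H1-O5, H1-C1 and C7-N8 forms, and which break, in `C[N+:8](C)([C@@H:7](C(=O)C(F)(F)F)[CH3:1])[O-:5]>>O=C(C(F)(F)F)[CH:7]=[CH2:1].C[N:8](C)[OH:5]`? The step drawn here, read from left to right, is a Cope elimination.

H1-O5 forms, while H1-C1 and C7-N8 break. That makes one bond formed and two broken. C1-C7 rises to a double bond.

What is the starting molecule? `[CH3:1][C@H:7](C(=O)C(F)(F)F)[N+:8](C)(C)[O-:5]` is an amine oxide. N8 carries a formal positive charge and O5 a formal negative charge. Four groups are bonded to N8: O5, two methyl groups and C7.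

What sits at the reacting carbons? C7 is a stereocentre. It bears one hydrogen, N8, C1 and the carbonyl carbon of a trifluoroacetyl group. C1 is a methyl carbon with three hydrogens, and H1 is one of them.

How are the atoms that exchange H1 connected? They lie along one chain as drawn: H1 on C1, C1 on C7, C7 on N8, N8 on O5. In the transition state of this step, the carbonyl of the trifluoroacetyl group is s-cis to the forming double bond C1-C7.

What is new in the products? The reactant comes apart into two neutral molecules. `[CH2:1]=[CH:7]C(=O)C(F)(F)F` holds the new double bond C1-C7 next to the carbonyl group, with two hydrogens on C1 and one on C7, which is no longer a stereocentre. `C[N:8](C)[OH:5]` is a hydroxylamine in which N8 keeps its two methyl groups and O5, and O5 now bears the former H1.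

Counted from the reactant at its lowest located minimum: electronic energies, gas phase, geometries from B3LYP-D3(BJ)/def2-SVP throughout. From B3LYP-D3(BJ)/def2-SVP to B3LYP-D3(BJ)/def2-TZVP this step's barrier goes from 12.0 kcal/mol to 14.0 kcal/mol: by +2.0 kcal/mol. For that change the class's median is +2.9 kcal/mol over 58 steps computed alike; eight of ten lie between +1.7 kcal/mol and +3.7 kcal/mol; this step lies inside that span. Add the class's median to a barrier at B3LYP-D3(BJ)/def2-SVP: in eight of ten or more of these steps the sum lay within 1.2 kcal/mol of the barrier at B3LYP-D3(BJ)/def2-TZVP; on a next step of the class allow for as much. For this step the sum is 14.9 kcal/mol and the barrier at B3LYP-D3(BJ)/def2-TZVP 14.0 kcal/mol: 0.9 kcal/mol apart, within the allowance; taken as it is, the barrier at B3LYP-D3(BJ)/def2-SVP misses that at B3LYP-D3(BJ)/def2-TZVP by 2.0 kcal/mol; this step is one of the 58 steps counted. On the same geometries the more reliable ωB97M-V/def2-TZVP gives this step a barrier of 24.9 kcal/mol.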